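On seeing the structures the forecaster thought first of how the two molecules would join. The drawing is this: `O=c1o[cH:4][c:9](Cl)[cH:5][cH:6]1.CC(=O)[C:8]#[CH:2]>>CC(=O)[C:8]1=[CH:2][C@H:6]2C(=O)O[C@@H:4]1[C:9](Cl)=[CH:5]2`. The step drawn here, read from left to right, is a Diels-Alder reaction of a 2-pyrone with an alkyne. Partner A is `O=c1[cH:6][cH:5][c:9](Cl)[cH:4]o1`, which bears C4, C5, C6 and C9, and partner B is `[CH:2]#[C:8]C(C)=O`, which bears C2 and C8. C4 stands next to the ring oxygen, C6 stands next to the carbonyl carbon of the ring, and C9 carries the chlorine. C8 carries the acetyl group, while C2 carries hydrogen. The bonds that form are C6-C2 and C4-C8.

What had to be guessed from this alone? The forecaster mistakenly reasoned that the oxygen lone pair, which in fact enriches C9 and C6, would raise the electron density at C4. It wrongly thought that C6 would be the poorer end of the ring, beside the carbonyl, when the poorer end is really C4. It expected the acetyl group to make C2 the electrophilic end of the triple bond. The forecaster judged that C8 would be the less ready end, since it carries the acetyl group. From this it expected C6-C2 to be further along at the transition state and C4-C8 to trail it.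

And the height of the climb? An alkyne was thought to be a poorer partner than the matching alkene. The forecaster reasoned that the ring would have to give up much of its delocalization. It expected the acetyl group and the chlorine to offset part of that cost. The forecaster pictured the forming bonds still long and the ring only partly pyramidalized. It concluded that the transition state would sit near the middle of the path.

Is there one saddle point to examine at all? The path has a single stage, and its transition state has a single imaginary frequency of 468i cm-1. How far apart are the carbons there? The optimised structure has C6-C2 at 2.15 Å at the transition state. The forecast of 2.15 Å for C6-C2 was exactly right, which counts as a hit. Between the two carbons on the other side of the ring, the structure has C4-C8 at 2.29 Å. The forecast of 2.40 Å for C4-C8 was 0.11 Å too long, which counts as a hit. Where must these bonds end up? The path closes with C6-C2 at 1.52 Å at the product end of the path and C4-C8 at 1.52 Å.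

Distances alone leave open how much bonding exists. The bond orders are of Wiberg's kind, in the IAO basis and the charges are IAO charges, at B3LYP-D3(BJ)/def2-SVP. The forming bonds carry a C6-C2 bond order of 0.37 at the transition state and a C4-C8 bond order of 0.29. On average the two forming bonds stand at 33% of their change in bond order. The structure also has a synchronicity of 0.89 at the transition state. The blind forecast that the transition state would be central does not hold: this is an early transition state.

What is happening inside the ring meanwhile? Its bonds stand at a C5-C9 bond order of 1.41 at the transition state, a C6-C5 bond order of 1.37 and a C9-C4 bond order of 1.36. The drawn triple bond comes with a C2-C8 bond order of 2.41. Has charge moved between the partners? Partner A has given up 0.07 e of charge at the transition state, and partner B has taken up 0.07 e of charge at the transition state.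

What remains is the cost. The level is ωB97M-V/def2-TZVP//B3LYP-D3(BJ)/def2-SVP in the gas phase and the energies are given in electronic energy, unless something else is named; a barrier is counted from the complex of the two partners. Bending the partners into shape is the first item: the electronic distortion energy of partner A at B3LYP-D3(BJ)/def2-SVP in the gas phase, 18.3 kcal/mol, is larger than that of partner B, 11.2 kcal/mol. The distorted pair then meets with an electronic interaction energy of -15.4 kcal/mol between the two distorted partners at the transition state at B3LYP-D3(BJ)/def2-SVP in the gas phase. The whole step comes with a -38.4 kcal/mol reaction energy in electronic energy between the minima at the two ends of the path at ωB97M-V/def2-TZVP//B3LYP-D3(BJ)/def2-SVP in the gas phase. For the climb, one figure is a barrier of 14.2 kcal/mol in electronic energy above the separated molecules at B3LYP-D3(BJ)/def2-SVP in the gas phase. The figure that answers the question of height is a barrier of 25.1 kcal/mol in electronic energy above the complex of the two partners at ωB97M-V/def2-TZVP//B3LYP-D3(BJ)/def2-SVP in the gas phase. The blind forecast of 22.0 kcal/mol for the barrier in electronic energy above the complex of the two partners at ωB97M-V/def2-TZVP//B3LYP-D3(BJ)/def2-SVP in the gas phase was 3.1 kcal/mol too low.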